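Start with what you can read off the drawing. In the nitrone `c1ccc([N+:3](=[CH2:1])[O-:6])cc1`, a phenyl group sits on N3, C1 is a plain methylene end, O6 carries the negative formal charge and N3 carries the positive one. In the alkene `C/[CH:5]=[CH:2]\OC(F)(F)F`, a methyl group sits on C5 and a trifluoromethoxy group sits on C2. Here is the whole change as drawn: `c1ccc([N+:3](=[CH2:1])[O-:6])cc1.C/[CH:5]=[CH:2]\OC(F)(F)F>>C[C@@H:5]1[O:6][N:3](c2ccccc2)[CH2:1][C@@H:2]1OC(F)(F)F`. What has to happen? C1-C2 forms, and O6-C5 forms. C1-N3 drops to a single bond, and C2-C5 drops to a single bond. Now walk around the product ring: oxygen, nitrogen, the methylene carbon and the two former alkene carbons make five atoms. The phenyl group stays on nitrogen, and the methyl and trifluoromethoxy groups end up on neighbouring ring carbons.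

As drawn, from left to right, this step is a 1,3-dipolar cycloaddition of a nitrone to an alkene. The transition state in this calculation is the exo one, and the reacting atoms form a ring of five atoms in it.

You have one saddle point, so what can you ask about it? How high is it? Counted from where? And what happens to that number when the level of theory changes?

You need a convention now. What follows is electronic energy at ωB97M-V/def2-TZVP on geometries from B3LYP-D3(BJ)/def2-SVP in the gas phase, with each barrier counted from the separated molecules, wherever nothing else is named. How high, then? The climb to the saddle point comes out as a 9.4 kcal/mol barrier at ωB97M-V/def2-TZVP//B3LYP-D3(BJ)/def2-SVP in the gas phase, in electronic energy, above the separated molecules.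

Now for the starting point. The two molecules also form a complex, a minimum at the reactant end of the path. The same saddle point carries a 14.5 kcal/mol barrier at ωB97M-V/def2-TZVP//B3LYP-D3(BJ)/def2-SVP in the gas phase, in electronic energy, above the complex of the two partners. You now hold two numbers for one structure. How far apart do the two zeros lie at the level that produced the geometries? Counted from the complex of the two partners the barrier in electronic energy at B3LYP-D3(BJ)/def2-SVP in the gas phase is 6.8 kcal/mol higher than counted from the separated molecules. The depth of the complex is no sharp number here: in a double-zeta basis close partners borrow each other's basis functions, and that lowers both the complex and the transition state by a few kcal/mol against the separated molecules.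

Next, keep the geometries and change the level of theory. What does each one give? The barrier in electronic energy above the separated molecules in the gas phase, always with the saddle point and the minima on both sides as optimised at B3LYP-D3(BJ)/def2-SVP, comes to 4.1 kcal/mol at B3LYP-D3(BJ)/def2-SVP, 5.9 kcal/mol at M06-2X/6-31G(d), 3.1 kcal/mol at PBE0-D3(BJ)/def2-SVP and 9.4 kcal/mol at ωB97M-V/def2-TZVP. Now set two of these against the geometry's own level, one at a time. From B3LYP-D3(BJ)/def2-SVP to M06-2X/6-31G(d)//B3LYP-D3(BJ)/def2-SVP the barrier, counted from the separated molecules, rises by 1.8 kcal/mol; both barriers are in electronic energy in the gas phase. The second comparison is this: from B3LYP-D3(BJ)/def2-SVP to PBE0-D3(BJ)/def2-SVP//B3LYP-D3(BJ)/def2-SVP the barrier, counted from the separated molecules, moves by 1.0 kcal/mol: the two values count as about the same; both barriers are in electronic energy in the gas phase.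

Where does the step lead? It leads to the ring `C[C@@H]1ON(c2ccccc2)C[C@@H]1OC(F)(F)F`. The step shows a -35.2 kcal/mol reaction energy at ωB97M-V/def2-TZVP//B3LYP-D3(BJ)/def2-SVP in the gas phase, in electronic energy, between the minima at the two ends of the path. It also shows a -30.5 kcal/mol reaction energy at B3LYP-D3(BJ)/def2-SVP in the gas phase, in electronic energy, between the minima at the two ends of the path.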